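The forecaster saw the drawn structures, the list of bonds that change, and the chair shape of the six-membered ring of reacting atoms; it saw no energy, no length and no bond order. The reactant is `[CH2:3]=[CH:8][O:9][CH2:5]/[CH:6]=[CH:2]\c1ccccn1`, an ether in which O9 links the vinyl carbon C8 to the methylene carbon C5. The pyridyl ring sits on C2, the outer carbon of the double bond C6-C2. In the product `[CH2:5]=[CH:6][C@H:2]([CH2:3][CH:8]=[O:9])c1ccccn1` the same C2 is a saturated stereocentre that carries the pyridyl ring, a vinyl group and the chain ending in the aldehyde. Read off the drawings, C3-C2 forms and O9-C5 breaks. C8-O9 rises to a double bond and C5-C6 rises to a double bond. C3-C8 drops to a single bond and C6-C2 drops to a single bond. The ring at the transition state runs through C2, C6, C5, O9, C8 and C3.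

The forecaster reasoned that the pyridyl ring is conjugated with the double bond in the reactant and that this conjugation would be gone in the product. It reasoned that this loss should place the barrier above that of an unsubstituted allyl vinyl ether. The forecaster thought that the same-side arrangement at the double bond would put the pyridyl ring in a pseudo-axial site of the chair, which should add to the cost. The forecaster argued that the pyridyl ring would support allylic character as the carbon-oxygen bond loosens. It expected the breaking bond to be stretched beyond its normal length and the forming carbon-carbon bond to be still long. In terms of bond reorganisation, the forecaster pictured a saddle point midway between the two sides.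

The geometry comes before the energy. At the reactant end of the path the optimised structure has O9-C5 measuring 1.43 Å at the reactant end of the path, and the saddle point shows O9-C5 measuring 1.97 Å at the transition state. For the ether bond, the forecast of 2.00 Å for O9-C5 is 0.03 Å longer than the calculated value and counts as a hit. The carbon-carbon contact across the ring appears as C3-C2 measuring 2.38 Å, on its way to C3-C2 measuring 1.55 Å at the product end of the path. The blind forecast of 2.35 Å for C3-C2 at the transition state is 0.03 Å shorter than the calculated value and counts as a hit.

The height of the saddle point needs a convention: energies are given in electronic energy at B3LYP-D3(BJ)/def2-TZVP//B3LYP-D3(BJ)/def2-SVP in the gas phase, unless something else is named, and a barrier is counted from the reactant at its lowest located minimum. The calculation finds a barrier of 29.0 kcal/mol in electronic energy above the reactant at its lowest located minimum at B3LYP-D3(BJ)/def2-TZVP//B3LYP-D3(BJ)/def2-SVP in the gas phase. On this height, the blind forecast of 28.0 kcal/mol for the barrier in electronic energy above the reactant at its lowest located minimum at B3LYP-D3(BJ)/def2-TZVP//B3LYP-D3(BJ)/def2-SVP in the gas phase lies 1.0 kcal/mol under the calculated value and counts as a hit. The product side is reached with a reaction energy in electronic energy between the separate, relaxed molecules of the two sides at B3LYP-D3(BJ)/def2-TZVP//B3LYP-D3(BJ)/def2-SVP in the gas phase that comes to -11.1 kcal/mol.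

How far the bonds have changed is a matter of bond orders; charges are IAO charges and bond orders are Wiberg bond orders in the IAO basis, at B3LYP-D3(BJ)/def2-SVP. The saddle point carries a bond order of 0.39 for O9-C5 at the transition state and a bond order of 0.29 for C3-C2. In terms of progress, O9-C5 has covered 58% of the way to its product bond order, whereas C3-C2 has covered 30% of the way to its product bond order. On average the two forming and breaking bonds stand at 44% of their change in bond order. As to the position along the path, the blind forecast that the transition state would be central holds: the saddle point is central.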